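Bonds in `CCC/[C:8](=[N:9]\C)[N-:7][N+:1]#[C:4]c1ccccc1>>CCC[c:8]1[n:9](C)[c:4](-c2ccccc2)[n:1][n:7]1`: C4-N9 is the bond to make, and no bond breaks as drawn. As drawn, from left to right, this step is a ring closure of an N-imidoyl nitrile imine to a 4H-1,2,4-triazole. Reading along the chain of the reactant, C4 is joined to N1, N1 to N7, N7 to C8 and C8 to N9, so C4-N9 closes the ring. The product `CCC[c:8]1[n:7][n:1][c:4](-c2ccccc2)[n:9]1C` has a five-membered ring. Substituents to keep in view: a phenyl group on C4, a propyl group on C8, a methyl group on N9. The reactant is drawn with a formal plus on N1 and a formal minus on N7, and the product is drawn with neither. Around the ring, C8-N9 drops to a single bond, N7-C8 rises to a double bond, and C4-N1 goes from triple to double.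

Open questions for these notes: How far has C4-N9 come at the saddle point? Where do the three other bonds stand by then? Do the charges on C4 and N9 shift on the way there? How high is the climb, and where does the step end?

For reference, bond orders are Wiberg bond orders in the IAO basis and charges are IAO charges, at B3LYP-D3(BJ)/def2-SVP. The saddle point has a C4-N9 distance of 2.50 Å at the transition state, and the product has a C4-N9 distance of 1.38 Å at the product end of the path. The new bond shows a C4-N9 bond order of 0.17 at the transition state. C4-N9 has covered 11% of the way to its product bond order. Now the three bonds around the ring: the optimised structure has a C4-N1 bond order of 2.20, a C8-N9 bond order of 1.72 and an N7-C8 bond order of 1.14. This is an early transition state.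

Next, the two atoms being joined. N9 carries -0.36 e on N9 at the reactant end of the path and then -0.35 e on N9 at the transition state. C4 carries 0.08 e on C4 at the reactant end of the path and then 0.14 e on C4 at the transition state.

Now the energies. The setting, unless another is named: electronic energy, ωB97M-V/def2-TZVP//B3LYP-D3(BJ)/def2-SVP, the gas phase, with a barrier measured from the minimum at the reactant end of the path. The calculation gives a 3.7 kcal/mol barrier at ωB97M-V/def2-TZVP//B3LYP-D3(BJ)/def2-SVP in the gas phase, in electronic energy, above the minimum at the reactant end of the path. The path finishes with a reaction energy of -63.4 kcal/mol at ωB97M-V/def2-TZVP//B3LYP-D3(BJ)/def2-SVP in the gas phase, in electronic energy, between the minima at the two ends of the path.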